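Any argument here has to start from the drawing: `CC[C:4]#[N+:9][CH2-:1].Fc1cc(F)cc(C[C:8]#[CH:3])c1>>CC[C:4]1=[N:9][CH2:1][C:8](Cc2cc(F)cc(F)c2)=[CH:3]1`. The forecaster reasoned that C1 would carry the carbanionic character of the dipole and that C4 would be its electrophilic end, a view that is probably mistaken, since the nucleophilic end of a simple nitrile ylide is usually the nitrile carbon, here C4.

The step drawn here, read from left to right, is a 1,3-dipolar cycloaddition of a nitrile ylide to an alkyne. Partner A is `[CH2-:1][N+:9]#[C:4]CC`, which bears C1, C4 and N9, and partner B is `[CH:3]#[C:8]Cc1cc(F)cc(F)c1`, which bears C3 and C8.

What can be read off the structures alone? The new bonds are C4-C3 and C1-C8. C4 carries an ethyl group, C3 is the terminal alkyne carbon, and C8 carries a methylene joined to a difluorophenyl ring. The new ring in the product has five members.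

Everything beyond that needs an argument, and the forecaster supplied one. It expected the filled frontier orbital of partner A to donate into the empty one of partner B. On the forecaster's probably mistaken view of the dipole's ends, that donation should be largest at C1, so C1-C8 should be the more advanced bond. The forecaster expected C4-C3 to trail, and that distance should be the longer one. How high should the barrier be? The forecaster reasoned from two points: the alkyne would be unactivated and the geometry of the dipole would need only slight bending. It reasoned too that the methylene would insulate the fluorinated ring from the triple bond. And where on the path should the saddle point lie? The forecaster judged that a strongly exothermic ring closure would place the transition state early, with both forming bonds long.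

Each of these claims needs testing. Is there a true saddle point between the two ends? The calculation finds a single imaginary frequency of 295i cm-1, and the path runs in one stage.

How long is the bond to the terminal carbon at that point? The optimised structure has a C4-C3 distance of 2.42 Å at the transition state. The forecast of 2.55 Å for C4-C3 is 0.13 Å longer than the calculated value and counts as a hit. And the bond to the internal alkyne carbon? Here the structure shows a C1-C8 distance of 2.55 Å. For this distance, the forecast of 2.25 Å for C1-C8 is 0.30 Å shorter than the calculated value. The guess that C4-C3 would be the longer of the two distances does not hold. A length means little without a yardstick, and the yardstick is the pair a C4-C3 distance of 1.48 Å at the product end of the path and a C1-C8 distance of 1.51 Å. How does the motion across the saddle point divide between the two? C4-C3 makes up 34% of the stretching of the two forming bonds in the imaginary mode, and C1-C8 makes up 66% of the stretching of the two forming bonds in the imaginary mode.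

An energy means nothing until its reference is fixed. Here the level is PBE0-D3(BJ)/def2-TZVP//B3LYP-D3(BJ)/def2-SVP in the gas phase, energies are told in electronic energy and a barrier is measured from the complex of the two partners, save where something else is named. Across the whole step there is a reaction energy that comes to -96.7 kcal/mol in electronic energy between the minima at the two ends of the path at PBE0-D3(BJ)/def2-TZVP//B3LYP-D3(BJ)/def2-SVP in the gas phase. Does the height of the barrier hang on the method chosen? One set of structures, the saddle point and the minima on both sides as optimised at B3LYP-D3(BJ)/def2-SVP, gives a barrier in electronic energy above the complex of the two partners in the gas phase of 10.2 kcal/mol at B3LYP-D3(BJ)/def2-SVP, 9.4 kcal/mol at B3LYP-D3(BJ)/6-31G(d), 10.9 kcal/mol at B3LYP-D3(BJ)/def2-TZVP, 10.8 kcal/mol at M06-2X/6-31G(d) and 9.7 kcal/mol at PBE0-D3(BJ)/def2-TZVP. The blind forecast of 9.0 kcal/mol for the barrier in electronic energy above the complex of the two partners at PBE0-D3(BJ)/def2-TZVP//B3LYP-D3(BJ)/def2-SVP in the gas phase lies 0.7 kcal/mol under the calculated value and counts as a hit.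

What does it cost to bring each partner into its saddle-point shape? The electronic distortion energy of partner B at B3LYP-D3(BJ)/def2-SVP in the gas phase, 6.6 kcal/mol, is smaller than that of partner A, 9.3 kcal/mol. Against that cost stands an electronic interaction energy of -10.5 kcal/mol between the two distorted partners at the transition state at B3LYP-D3(BJ)/def2-SVP in the gas phase.

Which pairing of frontier orbitals lies closer in energy? The gap from the HOMO of partner A to the LUMO of partner B at B3LYP-D3(BJ)/def2-SVP, 4.6 eV, is smaller than the gap from the HOMO of partner B to the LUMO of partner A at B3LYP-D3(BJ)/def2-SVP, 6.9 eV. By bond order is meant the Wiberg bond order in the IAO basis, by charge the IAO charge, at B3LYP-D3(BJ)/def2-SVP. How much charge crosses between the partners? Partner A has given up 0.12 e of charge at the transition state, and partner B has taken up 0.12 e of charge at the transition state.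

One question is left: how far have the bonds travelled? The saddle point has C4-C3 with a bond order of 0.21 at the transition state and C1-C8 with a bond order of 0.19. Among the bonds already present stand C3-C8 with a bond order of 2.64 and C1-N9 with a bond order of 1.46. The two forming bonds have made 19% of their change in bond order on average. At the transition state, C1-C8 and C4-C3 are about equally far along. As for the position of the saddle point on the path, the blind forecast that the transition state would be early holds: the transition state is early.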